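`Cl[C:6]#[N+:7][N-:4]c1ccccc1.CS(=O)(=O)[C:2]#[N:8]`

C6-N8 and N4-C2 are the two bonds to make, and the drawing to read them from is `Cl[C:6]#[N+:7][N-:4]c1ccccc1.CS(=O)(=O)[C:2]#[N:8]>>CS(=O)(=O)[c:2]1[n:4](-c2ccccc2)[n:7][c:6](Cl)[n:8]1`. The step drawn here, read from left to right, is a 1,3-dipolar cycloaddition of a nitrile imine to a nitrile.

Left side, molecule one: `Cl[C:6]#[N+:7][N-:4]c1ccccc1`, the nitrile imine. Its chain runs C6, N7, N4. C6 carries a chlorine atom and a triple bond to N7. N7 has the formal plus charge. N4 has the formal minus charge and carries a phenyl ring. Left side, molecule two: `CS(=O)(=O)[C:2]#[N:8]`, methanesulfonyl cyanide, the nitrile. Its C2 is triple-bonded to N8 and carries the sulfur of a methylsulfonyl group, a sulfur with two oxygens and a methyl group on it. N8 is a terminal nitrogen with nothing else on it.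

Right side: `CS(=O)(=O)[c:2]1[n:8][c:6](Cl)[n:7][n:4]1-c1ccccc1`, one neutral molecule, a triazole: a five-membered ring of two carbons and three nitrogens, in the ring order C2, N4, N7, C6, N8. No bond between these atoms breaks outright. What is gone is the two triple bonds: C6-N7 and N8-C2 are triple on the left, and each is a ring bond on the right. The new N4-C2 ties the phenyl-bearing nitrogen to the sulfonyl-bearing carbon. The new C6-N8 ties the chlorine-bearing carbon to the terminal nitrogen of the nitrile. The formal charges on N7 and N4 are gone on the right.

Reaction energies are differences between the separate, relaxed molecules of the two sides; one set of geometries, optimised at B3LYP-D3(BJ)/def2-SVP, serves both levels; all energies are electronic energies in the gas phase. At B3LYP/def2-SVP this step's reaction energy is -86.7 kcal/mol; at B3LYP-D3(BJ)/def2-SVP it is -95.4 kcal/mol: the reaction energy shifts by -8.7 kcal/mol. In this class, with 63 steps counted, shifts run from -7.2 kcal/mol to -4.5 kcal/mol in eight cases of ten, with a median of -6.2 kcal/mol; among those counted, this step lies under that span. As to a further step of the class, the estimate of the reaction energy at B3LYP-D3(BJ)/def2-SVP is the value at B3LYP/def2-SVP less 6.2 kcal/mol, allowing 1.7 kcal/mol, as far as that span reaches from the median; it is the shift's spread that the margin measures: how near either level comes to the true value is another matter. Applied to this step, the rule turns -86.7 kcal/mol into -92.9 kcal/mol (less 6.2 kcal/mol); the value computed at B3LYP-D3(BJ)/def2-SVP is -95.4 kcal/mol, a gap of 2.5 kcal/mol, outside the margin.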